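How high is the barrier here? I turn to the drawing. `[NH:4](S(c1cccc2c1ccnc2)(=O)=O)[CH:3]1[CH2:1][CH2:6][N:2]([CH2:7][CH2:5]1)C(C1CCCCC1)=O` The moving part is the ring itself, C6-C1-C3-C5-C7-N2. N2 carries a cyclohexyl carbonyl group. C3 sits across the ring from it and carries N4. N4 carries the isoquinoline sulfonyl arm. What happens here is a piperidine ring passing out of its chair. My energies come from a calculation. The energies and coordinates were computed with a neural network potential, OrbMol v2. A blind forecast comes first.

The forecaster saw a saturated ring whose nitrogen, N2, carried an acyl group, and reasoned that the carbonyl held N2 nearly planar and left the chair already flattened at that end. The torsions around N2 looked softer than those around a ring carbon, with fewer hydrogens to eclipse, so the forecaster started from the all-carbon ring and reduced both its barrier and its twist-boat penalty a little. The planar nitrogen seemed to suit a passage with the eclipsing developing around C6-C1 or C5-C7, which promised a further small saving on the barrier. The sulfonamide on C3 started equatorial, had no axial penalty to relieve and could go pseudo-equatorial in the twist-boat, so its arm looked like a spectator. The cyclohexyl carbonyl group across the ring seemed to lose some strain against the equatorial hydrogens on C6 and C7 once the ring twisted. A weak contact from the N4 hydrogen to the amide oxygen, or a reshuffle of the sulfonyl contacts, might help the end a little, though the distance looked too long for a real hydrogen bond. The forecaster therefore committed to a barrier and an end point each a little below those of the all-carbon ring.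

Now I read the result. The two minima are a chair and a twist-boat. In the chair, N4 on C3 is equatorial. In the chair the ring's puckering amplitude is 0.56 Å, at the saddle point 0.61 Å, in the twist-boat 0.79 Å. The total of the bond angles around N2 is about 360° in the chair, 360° at the saddle point and about 355° in the twist-boat. I turn to the energies. The measure is gas-phase electronic energy, from the starting minimum, unless noted. I find a barrier of 8.2 kcal/mol in electronic energy. The barrier belongs to one initial conformer. The guess for the barrier in electronic energy, 9.6 kcal/mol, proved 1.4 kcal/mol too high. I note the origin of these energies. The potential was built to copy ωB97M-V/def2-TZVPD. The second minimum sits 4.3 kcal/mol above the first in electronic energy. For the end minus the start in electronic energy the forecast was 4.4 kcal/mol, 0.1 kcal/mol too high. I also note a free energy barrier of 8.3 kcal/mol at 298 K (low modes after Grimme) and a return barrier of 3.9 kcal/mol in electronic energy. In free energy at 298 K the end lies at 4.5 kcal/mol against the start. This is the first leg of a ring inversion; the way on to the other chair was not computed.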